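Read as drawn, `O=[C:7]=[CH:1]/[CH:6]=[CH:2]\[CH:9]=[CH:3]\c1ccoc1>>O=[C:7]1[CH:1]=[CH:6][CH:2]=[CH:9][C@H:3]1c1ccoc1` carries a furan ring on C3, at one end of the reacting chain, and the ketene oxygen on C7, at the other. The step drawn here, read from left to right, is a six-electron ring closure of a dienylketene to a cyclohexa-2,4-dienone.

The chain of the reactant runs from the ketene carbon C7 through C1, C6, C2 and C9 to C3. C7 bears the oxygen through one double bond and is joined to C1 through a second double bond. C1 is joined to C6 by a single bond. C6 and C2 share a double bond, drawn cis, with C1 and C9 on the same side of it. C2 is joined to C9 by a single bond, and C9 and C3 share a double bond, drawn trans, with C2 and the furan ring on opposite sides. C1, C6, C2 and C9 each carry one hydrogen and no other group. C3 carries one hydrogen and the furan ring, attached through a ring carbon that has no bond to the ring oxygen.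

In the same step, C7-C3 forms, and no bond breaks. C7-C1 drops to a single bond, C1-C6 rises to a double bond, C6-C2 drops to a single bond, C2-C9 rises to a double bond, and C9-C3 drops to a single bond. The product `O=[C:7]1[CH:1]=[CH:6][CH:2]=[CH:9][C@H:3]1c1ccoc1` has a new ring of six carbon atoms. C7 is now a ring ketone carbon between C1 and C3, and C3 is a saturated ring carbon bearing one hydrogen and the furan ring, drawn with a defined configuration.

Counted from the reactant at its lowest located minimum: electronic energies, gas phase, geometries from B3LYP-D3(BJ)/def2-SVP throughout. 14.9 kcal/mol at M06-2X/def2-TZVP, 13.8 kcal/mol at ωB97M-V/def2-TZVP: this step's barrier moves by -1.1 kcal/mol between the two. In its class, 66 steps computed alike, the same change comes to -0.7 kcal/mol in the median and to between -1.1 kcal/mol and -0.5 kcal/mol in eight of ten: this step lies at the lower edge of that span. For a next step of this class computed alike: add the class's median to the barrier at M06-2X/def2-TZVP and allow for 0.4 kcal/mol: in eight of ten or more of these steps the sum lay that near the barrier at ωB97M-V/def2-TZVP. For this step too the sum came within the allowance: 14.2 kcal/mol, 0.4 kcal/mol from its barrier at ωB97M-V/def2-TZVP; taken as it is, the barrier at M06-2X/def2-TZVP misses that at ωB97M-V/def2-TZVP by 1.1 kcal/mol; this step is one of the 66 steps counted.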